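Student: How high is the barrier of this step, and which number do I call the barrier?

Tutor: Start with the drawing: `N#CC[C:3](CC#N)=[S+:9][O-:2].FC(F)(F)[C:8]#[CH:4]>>N#CC[C:3]1(CC#N)[S:9][O:2][C:8](C(F)(F)F)=[CH:4]1`. C3 carries two cyanomethyl groups and a double bond to S9. S9, with its formal plus charge, carries O2, with its formal minus charge. On the other partner, C8 bears the trifluoromethyl group and C4 bears a hydrogen, with a triple bond between them. Two bonds form, C3-C4 and O2-C8, and C3-S9 drops to a single bond. The product is a five-membered ring of C3, S9, O2, C8 and C4, with a double bond between C8 and C4.

The step drawn here, read from left to right, is a 1,3-dipolar cycloaddition of a sulfine (a thiocarbonyl oxide) to an alkyne.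

From the structures alone, the forecaster reasoned that the two cyanomethyl groups would pull electron density out of the dipole. The trifluoromethyl group should do the same to the alkyne. It reasoned that two electron-poor partners would be a mismatched pair. The transition state should then get less stabilisation than a matched pair would give. Against that, the weak sulfur bonds of the dipole should reorganise easily, and the linear alkyne should be an unhindered partner. The forecaster expected a barrier somewhat above that of a matched pair. For the reaction energy, the forecaster reasoned that two pi bonds would be traded for two new sigma bonds. That exchange should be clearly exothermic, but the sulfur-oxygen single bond and the quaternary carbon should cost some of the gain.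

Now fix the convention: energies are given in electronic energy at ωB97M-V/def2-TZVP//B3LYP-D3(BJ)/def2-SVP in the gas phase, unless something else is named, and a barrier is counted from the separated molecules. This saddle point has a barrier in electronic energy above the separated molecules at ωB97M-V/def2-TZVP//B3LYP-D3(BJ)/def2-SVP in the gas phase that comes to 20.4 kcal/mol. On the height of this climb, the blind forecast of 18.0 kcal/mol for the barrier in electronic energy above the separated molecules at ωB97M-V/def2-TZVP//B3LYP-D3(BJ)/def2-SVP in the gas phase lies 2.4 kcal/mol under the calculated value.

That is one number of several for the same saddle point, so let us go through the kinds of energy in turn. Next comes a barrier in electronic energy with zero-point energy above the separated molecules at ωB97M-V/def2-TZVP//B3LYP-D3(BJ)/def2-SVP in the gas phase that comes to 21.1 kcal/mol. Enthalpy gives a barrier in enthalpy above the separated molecules at ωB97M-V/def2-TZVP//B3LYP-D3(BJ)/def2-SVP in the gas phase that comes to 20.6 kcal/mol. The step to free energy brings a barrier in free energy (harmonic, 1 atm) above the separated molecules at ωB97M-V/def2-TZVP//B3LYP-D3(BJ)/def2-SVP in the gas phase that comes to 33.9 kcal/mol.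

Grimme's treatment of low modes gives each vibration an entropy between that of a harmonic oscillator and that of a free rotor, closer to the rotor the softer the vibration, while zero-point energy and enthalpy stay harmonic. With that treatment we reach a barrier in free energy (low modes after Grimme, 1 atm) above the separated molecules at ωB97M-V/def2-TZVP//B3LYP-D3(BJ)/def2-SVP in the gas phase that comes to 34.6 kcal/mol.

The standard state comes last. The harmonic treatment then gives a barrier in free energy (harmonic, 1 M) above the separated molecules at ωB97M-V/def2-TZVP//B3LYP-D3(BJ)/def2-SVP in the gas phase that comes to 32.0 kcal/mol. Grimme's low modes give a barrier in free energy (low modes after Grimme, 1 M) above the separated molecules at ωB97M-V/def2-TZVP//B3LYP-D3(BJ)/def2-SVP in the gas phase that comes to 32.7 kcal/mol.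

Now to where the step leads. The ends of the path show a reaction energy in electronic energy between the minima at the two ends of the path at ωB97M-V/def2-TZVP//B3LYP-D3(BJ)/def2-SVP in the gas phase that comes to -51.5 kcal/mol. The same ends show a reaction energy in electronic energy between the minima at the two ends of the path at B3LYP-D3(BJ)/def2-SVP in the gas phase that comes to -59.9 kcal/mol. The two sides show a reaction energy in electronic energy between the separate, relaxed molecules of the two sides at ωB97M-V/def2-TZVP//B3LYP-D3(BJ)/def2-SVP in the gas phase that comes to -57.0 kcal/mol. The blind forecast of -35.0 kcal/mol for the reaction energy in electronic energy between the separate, relaxed molecules of the two sides at ωB97M-V/def2-TZVP//B3LYP-D3(BJ)/def2-SVP in the gas phase lies 22.0 kcal/mol over the calculated value.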